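The question is which bonds change in the step `C[C:3]1=[CH:2][CH:1]=[CH:5][C@H:9]1[Si:6](C)(C)C>>C[C:3]1=[CH:9][C@H:5]([Si:6](C)(C)C)[CH:1]=[CH:2]1`, and what barrier the calculation finds for it. As drawn, C9 bears the trimethylsilyl group and one hydrogen, its ring neighbour C3 bears a methyl group, and its other ring neighbour C5 bears one hydrogen. The step drawn here, read from left to right, is a [1,5]-sigmatropic shift of a silyl group around a cyclopentadiene ring. The reactant `C[C:3]1=[CH:2][CH:1]=[CH:5][C@H:9]1[Si:6](C)(C)C` has a five-membered carbon ring that runs C9, C3, C2, C1, C5 and back to C9. C9 is its one saturated ring carbon, joined by single bonds to C3 and C5. The two ring double bonds are C2-C3 and C5-C1, and C1-C2 is the single bond between them. Si6 is the silicon atom of the group, with three methyl groups on it, and C9 is its one contact with the ring. One bond breaks and one forms: Si6-C9 breaks and Si6-C5 forms. The silyl group thus passes from C9 to C5, the ring neighbour that carries no methyl group. Around the ring, C9-C3 rises to a double bond and C1-C2 rises to a double bond, and C5-C1 drops to a single bond and C2-C3 drops to a single bond. No carbon-carbon bond forms or breaks, so the ring stays five-membered, and each hydrogen and the methyl group stay on their carbons. In the product `C[C:3]1=[CH:9][C@H:5]([Si:6](C)(C)C)[CH:1]=[CH:2]1`, C5 is the saturated ring carbon, bearing the trimethylsilyl group and its hydrogen, and C9 now stands as one ring carbon between the methyl-bearing C3 and the silyl-bearing C5. Both barriers are electronic energies in the gas phase, counted from the reactant at its lowest located minimum, on geometries from B3LYP-D3(BJ)/def2-SVP. 15.5 kcal/mol at B3LYP-D3(BJ)/def2-SVP, 15.6 kcal/mol at B3LYP-D3(BJ)/def2-TZVP: this step's barrier moves by +0.1 kcal/mol between the two. Of its class 212 steps are computed alike: for them that move has a median of -0.1 kcal/mol, and eight of ten lie between -0.5 kcal/mol and +0.3 kcal/mol: this step lies inside that span. A small median move, -0.1 kcal/mol: on a next step of this class computed alike allow for 0.4 kcal/mol around the barrier at B3LYP-D3(BJ)/def2-SVP with the median added: so near the sum came to the barrier at B3LYP-D3(BJ)/def2-TZVP in eight of ten or more of these steps. For this step the sum is 15.4 kcal/mol and the barrier at B3LYP-D3(BJ)/def2-TZVP 15.6 kcal/mol: 0.2 kcal/mol apart, within the allowance.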